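We put the structure on the board: `O=C(N/N=C\c1ccc(Cl)cc1)C1=NO[C@@H:3]2[C@H]1C[CH2:5][N:2]2[C:6](=[O:4])[c:7]1ccc(Cl)c[cH:1]1`. Both geometries and energies were computed with a neural network potential named OrbMol v2. We begin at the far end, at the para-chlorophenyl ring on the hydrazone carbon. From there we walk along the carbon-nitrogen double bond and across the nitrogen-nitrogen single bond to an acyl hydrazide carbonyl. That carbonyl hangs on the carbon of a five-membered ring, which continues through a carbon-nitrogen double bond and a ring oxygen to C3. C3 is a fusion carbon. It carries the ring oxygen, a bond to the neighbouring fusion methine, and a bond to N2. A second five-membered ring runs from C3 through N2, C5 and a methylene to that same methine. N2 therefore sits inside the ring system, with C3 and C5 as its ring neighbours, and its third bond goes out to C6. C6 holds O4 as a carbonyl oxygen and C7 as the first carbon of another para-chlorophenyl ring, whose ortho carbon is C1. Here we stop. The step is a rotation around the bond from carbon to nitrogen in a tertiary amide. On N2 we have a methylene carbon and a methine carbon bearing oxygen, and on C6 we have O4 and the aryl ring.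

The drawing leaves us several questions. Which ring carbon faces O4 at each end of the motion, and where do both stand at the top? What happens to C6-N2 on the way over? Does N2 keep its shape? Does the aryl ring on C6 stay still? What does the passage cost?

At the start C5 stands on the side of O4, and at the end C3 does. The dihedral angle O4-C6-N2-C5 moves from about 0° at the start to 60° in the transition state and to about 160° at the end. The dihedral angle O4-C6-N2-C3 reads -62° in the transition structure, against about -160° at the start and about -5° at the end. At the transition state C5 and C3 straddle the carbonyl plane and lean toward O4. C6-N2 moves from 1.38 Å at the start to 1.44 Å at the saddle point and to 1.37 Å at the end. At the transition state the angle sum at N2 comes to about 335°; it is 357° at the start and 358° at the end. The group joined through C6-C7 turns as well. The tilt about C6-C7, counted from flat, goes from about 45° at the start to about 5° in the transition structure and to about 45° at the end. C6-C7 passes from 1.50 Å through 1.48 Å in the transition state to 1.50 Å.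

Barriers count from the starting minimum, in gas-phase electronic energy. The molecule makes a climb of 13.5 kcal/mol to the saddle point. A single starting conformer lies behind the barrier. We write beside it 12.4 kcal/mol for the reverse step. OrbMol v2 approximates ωB97M-V with def2-TZVPD. Counted from the start, the final form is 1.1 kcal/mol higher. Just one of the two paths over the top was followed.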